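What can be read off before any calculation is consulted? Only the drawing: `N#CC/[CH:7]=[S+:4]/[O-:3].COC(=O)C[C:2]#[CH:1]>>COC(=O)C[C:2]1=[CH:1][C@@H:7](CC#N)[S:4][O:3]1`. C7 carries one hydrogen and a methylene that ends in the cyano group, and it is double-bonded to S4. S4 bears the positive charge and O3 the negative one. On the triple bond, C2 carries a methylene that leads to the methyl ester group, and C1 carries a hydrogen. Two bonds form, C7-C1 and O3-C2, and C7-S4 drops to a single bond. C1-C2 is triple on the left and double in the product, which holds a five-membered ring containing S4 and O3.

The step drawn here, read from left to right, is a 1,3-dipolar cycloaddition of a sulfine (a thiocarbonyl oxide) to an alkyne. This sulfine has two forms, and this step starts from the one with the larger group on carbon across from the oxygen; its barrier and reaction energy count from that form alone.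

Where do the structures behind any energy come from? The saddle point and the minima on both sides were optimised at B3LYP-D3(BJ)/def2-SVP, and every other level here is a single point on those structures. At the saddle point the reacting atoms form a ring of five atoms. The level is B3LYP-D3(BJ)/def2-SVP in the gas phase, the energies are given in electronic energy and a barrier is counted from the separated molecules, unless something else is named. A barrier is always a barrier at some level, and two questions stay open. How far from the reference does each other level place this barrier? And what height does each level assign to it?

Take the same functional with another basis set first: with B3LYP-D3(BJ)/def2-SVP as the reference, B3LYP-D3(BJ)/def2-TZVP//B3LYP-D3(BJ)/def2-SVP gives a barrier, counted from the separated molecules, that is 7.7 kcal/mol higher, in electronic energy in the gas phase. Next comes a level with another functional and another basis set: with B3LYP-D3(BJ)/def2-SVP as the reference, M06-2X/6-311+G(d,p)//B3LYP-D3(BJ)/def2-SVP gives a barrier, counted from the separated molecules, that is 5.3 kcal/mol higher, in electronic energy in the gas phase. The same check goes to a level with a third functional and the basis set of the opening test: with B3LYP-D3(BJ)/def2-SVP as the reference, PBE0-D3(BJ)/def2-TZVP//B3LYP-D3(BJ)/def2-SVP gives a barrier, counted from the separated molecules, that is 6.8 kcal/mol higher, in electronic energy in the gas phase. A fourth functional then appears with the basis set of the second test: with B3LYP-D3(BJ)/def2-SVP as the reference, ωB97X-D/6-311+G(d,p)//B3LYP-D3(BJ)/def2-SVP gives a barrier, counted from the separated molecules, that is 7.8 kcal/mol higher, in electronic energy in the gas phase. The final check pairs that functional with the basis set of the geometry: with B3LYP-D3(BJ)/def2-SVP as the reference, ωB97X-D/def2-SVP//B3LYP-D3(BJ)/def2-SVP gives a barrier, counted from the separated molecules, that is 5.6 kcal/mol higher, in electronic energy in the gas phase.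

What, then, are the heights themselves? Keeping the structures of the saddle point and of the minima on both sides as B3LYP-D3(BJ)/def2-SVP gave them, the barrier in electronic energy above the separated molecules in the gas phase is 6.7 kcal/mol at B3LYP-D3(BJ)/def2-SVP, 14.4 kcal/mol at B3LYP-D3(BJ)/def2-TZVP, 12.0 kcal/mol at M06-2X/6-311+G(d,p), 13.5 kcal/mol at PBE0-D3(BJ)/def2-TZVP, 14.5 kcal/mol at ωB97X-D/6-311+G(d,p) and 12.3 kcal/mol at ωB97X-D/def2-SVP.

That leaves the other end of the path. How much energy does the step release, level by level? The reference is a -72.2 kcal/mol reaction energy at B3LYP-D3(BJ)/def2-SVP in the gas phase, in electronic energy, between the separate, relaxed molecules of the two sides. Beside it stand a -52.9 kcal/mol reaction energy at B3LYP-D3(BJ)/def2-TZVP//B3LYP-D3(BJ)/def2-SVP in the gas phase, in electronic energy, between the separate, relaxed molecules of the two sides and a -68.7 kcal/mol reaction energy at M06-2X/6-311+G(d,p)//B3LYP-D3(BJ)/def2-SVP in the gas phase, in electronic energy, between the separate, relaxed molecules of the two sides. Next come a -61.3 kcal/mol reaction energy at PBE0-D3(BJ)/def2-TZVP//B3LYP-D3(BJ)/def2-SVP in the gas phase, in electronic energy, between the separate, relaxed molecules of the two sides and a -66.9 kcal/mol reaction energy at ωB97X-D/6-311+G(d,p)//B3LYP-D3(BJ)/def2-SVP in the gas phase, in electronic energy, between the separate, relaxed molecules of the two sides. The final single point brings a -75.5 kcal/mol reaction energy at ωB97X-D/def2-SVP//B3LYP-D3(BJ)/def2-SVP in the gas phase, in electronic energy, between the separate, relaxed molecules of the two sides. Outside that comparison, ωB97M-V/def2-TZVP, which benchmarks usually find more accurate, gives this step a barrier of 17.3 kcal/mol and a reaction energy of -58.9 kcal/mol on the same geometries.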